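Note to self, the groups at the reacting atoms in `FC(F)(F)[C:5]#[N+:6][O-:3].O=C1CCC[CH:2]=[C:1]1Cl>>O=C1CCC[C@@H:2]2[C:5](C(F)(F)F)=[N:6][O:3][C@:1]12Cl`: C5 carries a trifluoromethyl group, C1 carries a chlorine and is bonded to the ketone carbon of its ring, and C2 carries one hydrogen and is bonded to a ring methylene. The step drawn here, read from left to right, is a 1,3-dipolar cycloaddition of a nitrile oxide to an alkene.

The left side has two molecules. One is trifluoroacetonitrile oxide, `[O-:3][N+:6]#[C:5]C(F)(F)F`: a chain of C5, N6 and O3, with a triple bond between C5 and N6, a formal plus charge on N6 and a formal minus charge on O3. The other is a six-membered cyclic ketone, `O=C1CCC[CH:2]=[C:1]1Cl`, with its ring double bond between C1 and C2; three methylene groups link C2 to the ketone carbon.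

The right side is one molecule, `O=C1CCC[C@@H:2]2[C:5](C(F)(F)F)=[N:6][O:3][C@:1]12Cl`, with no formal charges and two rings that share the bond between C1 and C2. New on this side are C5-C2 and O3-C1. Two bonds form, and they close a five-membered ring of C1, O3, N6, C5 and C2. No bond breaks as drawn. C5-N6 drops to a double bond, and C2-C1 drops to a single bond. In the product, C1 holds four different partners: the chlorine, O3, C2 and the ketone carbon. C2 holds its hydrogen, C5, C1 and the ring methylene. The product is drawn with a defined configuration at both of these carbons.

The geometries come from B3LYP-D3(BJ)/def2-SVP and stay the same at both levels; all energies are electronic energies in the gas phase; each reaction energy is taken between the separate, relaxed molecules of the two sides. From B3LYP-D3(BJ)/def2-SVP to B3LYP-D3(BJ)/def2-TZVP this step's reaction energy goes from -42.3 kcal/mol to -37.1 kcal/mol: a shift of +5.2 kcal/mol. In this class, with 1,539 steps counted, shifts run from +3.3 kcal/mol to +5.6 kcal/mol in eight cases of ten, with a median of +4.4 kcal/mol; this step, one of those counted, lies inside that span. On a further step of the class, add 4.4 kcal/mol to its reaction energy at B3LYP-D3(BJ)/def2-SVP to estimate the one at B3LYP-D3(BJ)/def2-TZVP, usually to within 1.2 kcal/mol, that span's farthest reach from its median; it is the shift's spread that the margin measures: how near either level comes to the true value is another matter. This step by the rule: -42.3 kcal/mol plus 4.4 kcal/mol comes to -37.9 kcal/mol; at B3LYP-D3(BJ)/def2-TZVP the calculation gives -37.1 kcal/mol, 0.8 kcal/mol away, inside the margin.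

How often such an estimate holds was counted on some computed cases of the class; for further cases it may hold less often.

With the geometries unchanged, a better level, ωB97M-V/def2-TZVP, gives this step a reaction energy of -50.3 kcal/mol.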